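`CCC/[CH:4]=[N+:5]1/CCC(=O)[N-:6]1.C[N:8]=[CH2:7]`

Two new bonds have to be made, C4-C7 and N6-N8, in the step `CCC/[CH:4]=[N+:5]1/CCC(=O)[N-:6]1.C[N:8]=[CH2:7]>>CCC[C@H:4]1[N:5]2CCC(=O)[N:6]2[N:8](C)[CH2:7]1`. No bond breaks outright as drawn. C4-N5 drops to a single bond, and C7-N8 drops to a single bond. The first partner, `CCC/[CH:4]=[N+:5]1/CCC(=O)[N-:6]1`, carries a five-membered ring with a positive formal charge on one nitrogen and a negative formal charge on the neighbouring nitrogen. The positive nitrogen is N5, which holds the double bond to C4 outside the ring, and C4 bears a propyl chain. The negative nitrogen is N6, which is bonded to the carbonyl carbon of the ring. The atoms C4, N5 and N6 make up the dipole, with N5 as its middle atom. The second partner, `[CH2:7]=[N:8]C`, is an imine in which C7 is a methylene end and N8 carries a methyl group. C4 must join C7 and N6 must join N8, which links C4, N5, N6, N8 and C7 in a new ring. The product `CCC[C@@H:4]1[CH2:7][N:8](C)[N:6]2C(=O)CC[N:5]12` holds two five-membered rings and no formal charges. Open at this stage are the place of the transition state on the path and the way in which C4-C7 and N6-N8 share the change.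

The step drawn here, read from left to right, is a 1,3-dipolar cycloaddition of an azomethine imine to an imine. This way round is one of two ways in which these two partners could add; calculation alone does not settle which way such partners take in an experiment. The transition state of this path is endo: the methyl group on N8, the partner imine's nitrogen, points to the side of the dipole's middle atom, N5.

Along the path, energies are given in electronic energy at B3LYP-D3(BJ)/def2-SVP in the gas phase and a barrier is counted from the complex of the two partners, unless something else is named. The bond orders are of Wiberg's kind, in the IAO basis and the charges are IAO charges. The bonds to watch are C4-C7 and N6-N8. At 3% of the stretch of the path in which the bonds change, the electronic energy at B3LYP-D3(BJ)/def2-SVP in the gas phase is 10.6 kcal/mol above the complex of the two partners, with C4-C7 at 2.52 Å (bond order 0.07), N6-N8 at 2.75 Å (0.04). Where does the transition state lie? The transition state is reached at 41% of the stretch of the path in which the bonds change. The climb to it comes out as a 25.3 kcal/mol barrier at B3LYP-D3(BJ)/def2-SVP in the gas phase, in electronic energy, above the complex of the two partners. Beside that value stands a 29.7 kcal/mol barrier at ωB97M-V/def2-TZVP//B3LYP-D3(BJ)/def2-SVP in the gas phase, in electronic energy, above the complex of the two partners. How far have the forming bonds C4-C7 and N6-N8 come at the transition state? At the transition state the two forming bonds stand, on average, at 42% of their change in bond order; under 40% counts as early and over 60% as late, so it is central; the per cent of the stretch measures something else, the place on the way. Which of the two has come further there? At the transition state, N6-N8 is less advanced than C4-C7. Do the two bonds change together or one after the other? Along the path N6-N8 lags behind C4-C7. C4-C7 is half changed at 37% of the stretch of the path in which the bonds change, and N6-N8 is half changed at 65% of that stretch. The path runs in one stage. The atoms to look at next are C4 and C7, then N6 and N8. At 51% of the stretch of the path in which the bonds change, the electronic energy at B3LYP-D3(BJ)/def2-SVP in the gas phase is 24.2 kcal/mol above the complex of the two partners, with C4-C7 at 1.70 Å (bond order 0.76), N6-N8 at 2.33 Å (0.35). The point at 51% of that stretch is not the path's end: its energy stands 26.1 kcal/mol above the minimum at the product end of the path. The step has a reaction energy of -1.9 kcal/mol at B3LYP-D3(BJ)/def2-SVP in the gas phase, in electronic energy, between the minima at the two ends of the path.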